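Let us begin with what the forecaster has on the board: the drawn structures and the two bonds that change, and nothing from the calculation, neither an energy nor a distance. We write the step out for ourselves: `c1(=O)n2c(ccc(C)c2C2CC2)nc(Cn2[c:7](cc(n2)C(F)(F)F)[Cl:8])c1.C[S-:3]>>c1(nn([c:7]([S:3]C)c1)Cc1cc(n2c(c(C)ccc2n1)C1CC1)=O)C(F)(F)F.[Cl-:8]`. The five-membered ring holds two adjacent nitrogens, and C7 is bonded to the nitrogen that carries the methylene link to the fused bicyclic part. The same ring bears a trifluoromethyl group. C7 carries Cl8 on the left and S3 on the right, so C7-S3 forms and C7-Cl8 breaks. In kind, the step is an attack of an anion at a halogen-bearing aromatic carbon.

How high should the barrier be, seen from the structures alone? The forecaster reasoned that this ring would be a poor acceptor of negative charge. It expected that to raise the barrier. It reasoned that the ring nitrogen next to C7 and the trifluoromethyl group should offset this. The forecaster judged the methanethiolate to be a soft, stabilized anion and only a moderate nucleophile. It expected the anion's contacts with the methylene and ring hydrogens to be partly given up at the saddle point. The forecaster inferred a figure for the barrier from these points. The forecaster also reasoned that a poor acceptor ring would demand considerable bonding to sulfur and a considerable stretch of C7-Cl8 in the transition state. It guessed a length for each of the two bonds.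

Now we turn to the calculation. A neural network potential named OrbMol v2 produced energies and coordinates. Throughout, barriers start from the complex of the two partners, as gas-phase free energy (low modes treated after Grimme, 298 K, 1 atm), if nothing else is said. How high is the step, then? The substrate and the methanethiolate face a 12.0 kcal/mol barrier. The blind guess of 23.0 kcal/mol for the barrier lies 11.0 kcal/mol over the calculated value. The step as a whole carries a reaction energy of -30.9 kcal/mol, from start to end of the path, where the products remain together as one complex. The path was followed from a single starting conformer.

Let us look at the saddle point itself, bond by bond. Charges and Wiberg bond orders were computed with GFN2-xTB. We take the sulfur side and look at the product, which has C7-S3 of length 1.76 Å at the path's end. At the transition state we read a bond order of 0.41 for C7-S3 at the saddle point and C7-S3 at 2.31 Å at the transition state. The guess of 2.18 Å for C7-S3 is 0.13 Å shorter than the calculated value.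

On the chlorine side, the reactant has C7-Cl8 at 1.70 Å at the reactant end. The optimised saddle point shows a bond order of 0.87 for C7-Cl8 in the transition structure and C7-Cl8 at 1.81 Å at the saddle point. The guess of 2.12 Å for C7-Cl8 is 0.31 Å longer than the calculated value. The potential imitates ωB97M-V in def2-TZVPD. The energy of the saddle point was lowered by three tenths of a kcal/mol, a correction fitted to DFT on related steps.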